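`CO[c:8]1[cH:4][cH:7]o[cH:2]1.COC[CH:1]=[O:6]`

I start with the drawn structures. The furan `CO[c:8]1[cH:4][cH:7]o[cH:2]1` carries its methoxy group on C8. C8 sits next to C2, and C2 and C7 are the ring carbons that react. The aldehyde brings its carbonyl pair, C1 and O6. C2-C1 forms and C7-O6 forms, and the reacting atoms make a ring of six atoms, exo in both members. I have two aldehydes, `COC[CH:1]=[O:6]` and `C[CH:1]=[O:6]`. The one change is the group on C1: methoxymethyl or methyl. That group sits directly on a reacting atom, as C1 gains a bond.

The forecaster reasoned that a methyl group on C1 would make C1 a weaker electrophile. It reasoned that a methoxymethyl group would make C1 more electrophilic through the inductive pull of its ether oxygen. It reasoned that this group would also stabilize the negative charge expected on O6. The forecaster reasoned that an oxygen one carbon removed from C1 would act in attenuated form. The forecaster expected the methoxymethyl member to have the lower barrier. It judged how wide the gap would be.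

Energies next: energies are given in electronic energy at ωB97M-V/def2-TZVP//B3LYP-D3(BJ)/def2-SVP in the gas phase, unless something else is named, and a barrier is counted from the separated molecules. The blind forecast that the methoxymethyl member would have the lower barrier holds: the barrier in electronic energy above the separated molecules at ωB97M-V/def2-TZVP//B3LYP-D3(BJ)/def2-SVP in the gas phase for the methyl member, 20.9 kcal/mol, is higher than that for the methoxymethyl member, 17.3 kcal/mol. As for the width of the gap, the blind forecast of 1.5 kcal/mol for the gap by which the methoxymethyl member would lie below the other, both barriers taken in electronic energy above the separated molecules at ωB97M-V/def2-TZVP//B3LYP-D3(BJ)/def2-SVP in the gas phase, came out 2.1 kcal/mol too small. In the calculation, the barrier in electronic energy above the separated molecules at ωB97M-V/def2-TZVP//B3LYP-D3(BJ)/def2-SVP in the gas phase of the methoxymethyl member lies 3.6 kcal/mol below that of the methyl member.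

Now I look at each transition state. Bond orders are Wiberg bond orders in the IAO basis, at B3LYP-D3(BJ)/def2-SVP. I begin with the bond at C1, the atom that carries the varied group. The calculation has C2-C1 at 1.84 Å at the transition state of the methyl member and C2-C1 at 1.81 Å at the transition state of the methoxymethyl member. Then the other new bond, at O6. Here C7-O6 at the transition state of the methyl member, 2.08 Å, is shorter than that bond at the transition state of the methoxymethyl member, 2.12 Å.

I set the two bonds against each other inside each member. C2-C1 is further along than C7-O6 at the transition state of the methyl member. Next, at the transition state of the methoxymethyl member, C2-C1 is further along than C7-O6. What about the shares of change in bond order? The two members are about the same in the share of its change in bond order that C2-C1 has made and the share of its change in bond order that C7-O6 has made, all at the transition state. And the place on the path? The transition state is central in both members.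

Where does the step end? The reaction energy in electronic energy between the separate, relaxed molecules of the two sides at ωB97M-V/def2-TZVP//B3LYP-D3(BJ)/def2-SVP in the gas phase for the methoxymethyl member, -7.5 kcal/mol, is lower than that for the methyl member, -4.1 kcal/mol. One further pair of barriers remains. The barrier in electronic energy above the separated molecules at B3LYP-D3(BJ)/def2-SVP in the gas phase for the methoxymethyl member, 15.6 kcal/mol, is lower than that for the methyl member, 19.4 kcal/mol.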